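Start with the groups on the reacting atoms, as you can read them off the drawing: `N#[C:3][CH2:6][C:5](=O)[NH:1]N>>O=[C:5]=[CH2:6].N#[C:3][NH:1]N`. In this step a carbon-nitrogen bond forms, a carbon-carbon bond breaks, a carbon-nitrogen bond breaks and a carbon-carbon single bond becomes a double bond; the steps of its class, steps that start from one molecule, taken from two public data sets and computed anew, all share this pattern of bonds between the same elements. Membership goes by the changing bonds and by which of them share an atom, not by what else the molecule bears; the largest member has 10 non-hydrogen atoms.

What is the starting molecule? It is cyanoacetohydrazide, an open chain that you can walk from the cyano end. C3 is the carbon of the cyano group, triple-bonded to its nitrogen. C3 is attached to C6, a methylene carbon carrying two hydrogens. C6 is attached to C5, the carbonyl carbon of the hydrazide group, and C5 is attached to N1. N1 carries one hydrogen and an amino group.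

Which bonds change? C3 and N1 stand at the two ends of the chain C3, C6, C5, N1, and you can see that they share no bond in the reactant. Here N1-C3 forms. C6-C3 breaks, and the cyano group leaves the methylene carbon. N1-C5 breaks, and the carbonyl carbon loses its nitrogen. C6-C5 rises to a double bond. At the saddle point, the reacting atoms N1, C3, C6 and C5 form a ring of four atoms.

What comes out? You get two molecules: ketene, where C5 now bears a double bond to C6 beside its oxygen, and a cyanohydrazine, where N1 now bears the cyano group.

Barriers from the minimum at the reactant end of the path, in electronic energy, in the gas phase, on geometries optimised at B3LYP-D3(BJ)/def2-SVP. The barrier of this step: 86.6 kcal/mol at B3LYP-D3(BJ)/def2-SVP; 89.0 kcal/mol at ωB97M-V/def2-TZVP; the move, +2.4 kcal/mol. The 419 steps of its class computed alike show +3.8 kcal/mol in the median for that change, eight of ten between +0.7 kcal/mol and +7.7 kcal/mol: this step lies inside that span. The class's median move, +3.8 kcal/mol, is smaller than the allowance, so it is the allowance that counts; for a next step computed alike expect the barrier at ωB97M-V/def2-TZVP within 3.9 kcal/mol of its barrier at B3LYP-D3(BJ)/def2-SVP plus the class's median: the sum lay that near in eight of ten or more of the steps counted. Left as it stands, this step's 86.6 kcal/mol at B3LYP-D3(BJ)/def2-SVP lies 2.4 kcal/mol from its barrier at ωB97M-V/def2-TZVP; adding the median gives 90.4 kcal/mol and leaves 1.4 kcal/mol: within the allowance. This step is itself among the 419 steps counted.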